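Let us begin with what the two paths share. We have a four-membered ring on the board, with a carbonyl group, a methoxy group and an isopropyl group on it. Labelled, it stands as `CO[C:4]1=[CH:3][C:5](=O)[C@@H:9]1C(C)C` for one path and as `CO[C:4]1=[CH:3][C:5](=O)[C@H:9]1C(C)C` for the other. These two drawings are mirror images, and either enantiomer can take either path.

Let us read round the ring. C4 carries the methoxy group and is double-bonded to C3. C3 is joined to the carbonyl carbon C5, and C5 is joined to C9. C9 carries the isopropyl group and closes the ring back to C4.

Now we open it. C5-C9 breaks, and the ring becomes a chain. C5-C3 rises to a double bond, C4-C9 rises to a double bond, and C3-C4 drops to a single bond. C5 ends doubly bonded to C3 and to its oxygen. Both paths make these changes, and the fork lies in the geometry of the new C4-C9 double bond. The E-alkene path runs `CO[C:4]1=[CH:3][C:5](=O)[C@@H:9]1C(C)C>>CO/[C:4]([CH:3]=[C:5]=O)=[CH:9]/C(C)C` and ends at `CO/C(C=C=O)=C/C(C)C`. The Z-alkene path runs `CO[C:4]1=[CH:3][C:5](=O)[C@H:9]1C(C)C>>CO/[C:4]([CH:3]=[C:5]=O)=[CH:9]\C(C)C` and ends at `CO/C(C=C=O)=C\C(C)C`.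

What do we want to ask of each one? How far has the breaking bond stretched at the transition state, and how much of its bond order has gone? How high is each barrier? And where does each transition state stand between the ring and the open chain?

For what comes next, the bond orders are of Wiberg's kind, in the IAO basis, at B3LYP-D3(BJ)/def2-SVP. Take the E-alkene path. Its optimised structure has a C5-C9 distance of 2.19 Å at the E-alkene transition state, and C5-C9 has made 62% of its change in bond order. Now we go over to the Z-alkene path, whose optimised structure has a C5-C9 distance of 2.15 Å at the Z-alkene transition state, and C5-C9 has made 59% of its change in bond order.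

Now for the energies. Barriers are counted from the reactant at its lowest located minimum; unless something else is named they are given in electronic energy, in the gas phase, at ωB97M-V/def2-TZVP//B3LYP-D3(BJ)/def2-SVP. With the two paths side by side on the board, going from the Z-alkene path to the E-alkene path raises the barrier in electronic energy above the reactant at its lowest located minimum at ωB97M-V/def2-TZVP//B3LYP-D3(BJ)/def2-SVP in the gas phase by 3.1 kcal/mol, from 27.8 kcal/mol to 30.9 kcal/mol. The Z-alkene path is favoured over the E-alkene path, of the paths computed.

What sets the two transition states apart? We start with the distance across the breaking bond, where C5-C9 at the Z-alkene transition state, 2.15 Å, is shorter than that bond at the E-alkene transition state, 2.19 Å. And the bond order of that same bond? The share of its change in bond order that C5-C9 has made at the Z-alkene transition state, 59%, and that at the E-alkene transition state, 62%, are about the same. Where does each transition state stand on the way from ring to chain? The Z-alkene transition state is central, and the E-alkene transition state is late.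

We turn next to the open chains themselves, set against the ring: the reaction energy in electronic energy between the separate, relaxed molecules of the two sides at ωB97M-V/def2-TZVP//B3LYP-D3(BJ)/def2-SVP in the gas phase on the Z-alkene path, 8.3 kcal/mol, is higher than that on the E-alkene path, 5.3 kcal/mol. We finish with the barriers from the method that gave us the geometries, where the barrier in electronic energy above the reactant at its lowest located minimum at B3LYP-D3(BJ)/def2-SVP in the gas phase on the Z-alkene path, 24.9 kcal/mol, is lower than that on the E-alkene path, 28.1 kcal/mol.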